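In the ylide `[CH2-:8][N+:7]#[C:2]c1ccccc1` a phenyl group sits on C2 and C8 is a methylene end, with N7 between them. In the alkyne `[CH:6]#[C:1]CCOC` C6 carries a hydrogen and C1 carries the chain. The reaction as drawn is `c1ccc([C:2]#[N+:7][CH2-:8])cc1.COCC[C:1]#[CH:6]>>COCC[C:1]1=[CH:6][C:2](c2ccccc2)=[N:7][CH2:8]1`: C2-C6 and C8-C1 form, and a ring closes through N7. The second member uses the alkyne `[CH:6]#[C:1]COC(F)(F)F` and gives `FC(F)(F)OC[C:1]1=[CH:6][C:2](c2ccccc2)=[N:7][CH2:8]1`. On C1 each chain starts with a methylene. In the methoxymethyl member a second methylene comes then, and the oxygen carries a methyl group; in the trifluoromethoxy member the oxygen stands on the first methylene and carries a trifluoromethyl group. The change begins at the second atom out from C1, a carbon that gains a bond; the ylide is the same in both members.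

The forecaster reasoned that the ylide would carry a high occupied frontier orbital and would react best with an alkyne whose empty orbital was lowered. The forecaster argued that the trifluoromethyl group would drain electron density through the oxygen and the methylene, leaving the triple bond poorer in electrons. The forecaster expected the oxygen of the other chain to pull only weakly. The trifluoromethoxy member should then have the lower barrier. The effect would pass through a saturated carbon rather than by conjugation, and the forecaster judged that this would limit the gap between the two barriers.

The level is ωB97M-V/def2-TZVP//B3LYP-D3(BJ)/def2-SVP in the gas phase and the energies are given in electronic energy, unless something else is named; a barrier is counted from the separated molecules. The blind forecast that the trifluoromethoxy member would have the lower barrier holds: the barrier in electronic energy above the separated molecules at ωB97M-V/def2-TZVP//B3LYP-D3(BJ)/def2-SVP in the gas phase for the trifluoromethoxy member, 5.4 kcal/mol, is lower than that for the methoxymethyl member, 11.4 kcal/mol. Now the size of the gap. The blind forecast of 1.5 kcal/mol for the gap by which the trifluoromethoxy member would lie below the other, both barriers taken in electronic energy above the separated molecules at ωB97M-V/def2-TZVP//B3LYP-D3(BJ)/def2-SVP in the gas phase, came out 4.5 kcal/mol too small. In the calculation, the barrier in electronic energy above the separated molecules at ωB97M-V/def2-TZVP//B3LYP-D3(BJ)/def2-SVP in the gas phase of the trifluoromethoxy member lies 6.0 kcal/mol below that of the methoxymethyl member. For comparison, the barrier in electronic energy above the separated molecules at B3LYP-D3(BJ)/def2-SVP in the gas phase for the methoxymethyl member, 8.1 kcal/mol, is higher than that for the trifluoromethoxy member, 2.2 kcal/mol. Where the step ends belongs beside these barriers: the reaction energy in electronic energy between the separate, relaxed molecules of the two sides at ωB97M-V/def2-TZVP//B3LYP-D3(BJ)/def2-SVP in the gas phase for the methoxymethyl member, -96.6 kcal/mol, is higher than that for the trifluoromethoxy member, -99.1 kcal/mol.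

The transition states come next. Bond orders are Wiberg bond orders in the IAO basis and charges are IAO charges, at B3LYP-D3(BJ)/def2-SVP. The transition state is early in both members. The changed chain stands on C1, and C8-C1 forms there; C2-C6 forms at the terminal carbon C6. At the transition state of the methoxymethyl member, C8-C1 and C2-C6 are about equally far along. How evenly the two forming bonds change in each member is given by the synchronicity: the synchronicity at the transition state of the trifluoromethoxy member, 0.90, is smaller than that at the transition state of the methoxymethyl member, 0.98. Across the two saddle points, the two members are about the same in the mean share of their change in bond order that the two forming bonds have made, the charge on C2, the charge on C8 and the charge on C1, all at the transition state. At C6, the terminal alkyne carbon, the charge on C6 at the transition state of the trifluoromethoxy member, -0.21 e, is more positive than that at the transition state of the methoxymethyl member, -0.25 e. Does the charge on C6 go along with the barrier here?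

In this pair the lower barrier in electronic energy above the separated molecules at ωB97M-V/def2-TZVP//B3LYP-D3(BJ)/def2-SVP in the gas phase goes with the less negative charge on C6 at the transition state.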